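`C=[C:1]=[C:2]=[C:8]([NH2:9])[CH3:7]`

An amino group and a methyl group share the terminal carbon C8 in `C=[C:1]=[C:2]=[C:8]([NH2:9])[CH3:7]>>C=[C:1]=[C:2]([C-:8]=[NH2+:9])[CH3:7]`, and next to that carbon stands C2, which carries no substituent and is held between C1 and C8 by two double bonds. The steps of its class are taken from two public data sets and computed anew: those in which the same pattern of bonds between the same elements forms, breaks and changes in order. The reactant is a neutral open chain of four carbons joined by three consecutive double bonds. Its other end is a methylene group on C1, and C1 itself carries no hydrogen. N9 holds two hydrogens and a single bond to C8, and C7 is a methyl carbon whose one bond to another heavy atom runs to C8. The step is a shift of this methyl group between neighbouring carbons: C7-C8 breaks and C7-C2 forms, so one bond forms and one breaks. In the same step, C2-C8 drops to a single bond and C8-N9 rises to a double bond. C2-C1 stands as a double bond in both drawings. In the product, C2 bears the methyl group, and C8, with C2 and N9 as its two neighbours, carries a formal negative charge. N9 keeps its two hydrogens and carries a formal positive charge. At the saddle point, three of the five labelled atoms C1, C2, C7, C8 and N9 form a ring, and a bond that changes lies outside that ring. The geometries come from B3LYP-D3(BJ)/def2-SVP; the barriers, electronic energies in the gas phase, count from the minimum at the reactant end of the path. The barrier of this step: 73.6 kcal/mol at M06-2X/def2-TZVP; 72.9 kcal/mol at ωB97M-V/def2-TZVP; the move, -0.7 kcal/mol. That move has a median of -0.3 kcal/mol in its class (116 steps computed alike) and runs from -1.1 kcal/mol to +0.6 kcal/mol in eight of ten: this step lies inside that span. A small median move, -0.3 kcal/mol: what counts on a next step of this class computed alike is the allowance, 0.9 kcal/mol around the barrier at M06-2X/def2-TZVP with the median added: it held in eight of ten or more of these steps. This step's own sum, 73.3 kcal/mol, misses its barrier at ωB97M-V/def2-TZVP by 0.4 kcal/mol: within the allowance; with nothing added the two barriers lie 0.7 kcal/mol apart; this step is one of the 116 steps counted.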